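`N#Cc1cccc(-c2ccccc2[C:10]2=[CH:4][C:6](=[O:8])[C:3](=[O:7])[O:1]2)c1`

How far does the barrier of one step differ from one level of theory to another, when the structures stay the same?

Let us go slowly, with one molecule, and begin with what the drawing tells us. There is a five-membered ring made of O1, C3, C6, C4 and C10. O1 is the ring oxygen, and it is joined to C3 and to C10. C3 carries O7 as a carbonyl oxygen. Its ring neighbour C6 carries O8 in the same way, which places two carbonyl groups side by side. C4 bears one hydrogen and is double-bonded to C10. C10 carries a benzene ring, and the position next to that link on the benzene ring holds a second benzene ring with a cyano group.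

Here is the reaction as drawn: `N#Cc1cccc(-c2ccccc2[C:10]2=[CH:4][C:6](=[O:8])[C:3](=[O:7])[O:1]2)c1>>N#Cc1cccc(-c2ccccc2[C:10]([CH:4]=[C:6]=[O:8])=[O:1])c1.[C-:3]#[O+:7]`.

As drawn, from left to right, this step is a loss of carbon monoxide from a furan-2,3-dione to an alpha-oxoketene.

Now read the two sides against each other. Two bonds must break, O1-C3 and C3-C6. C3 leaves with O7 as carbon monoxide, C3-O7 rises to a triple bond, and the ring is open. In the remaining chain, O1-C10 rises to a double bond. C4-C10 drops to a single bond. C6-C4 rises to a double bond. C10 is now a ketone carbon, and C6 with O8 ends the ketene unit.

Between those two sides lies a saddle point. It and the minima on both sides were optimised at B3LYP-D3(BJ)/def2-SVP in the gas phase. Every other level here is a single point on those same structures. This leaves some plain questions. What does a change of level do to the barrier? How high is the barrier at each level? And what reaction energy belongs to each level?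

Before any energy, we fix the convention: the level is B3LYP-D3(BJ)/def2-SVP in the gas phase and the energies are given in electronic energy, unless something else is named; a barrier is counted from the reactant at its lowest located minimum.

Start with the shifts, one level at a time. In electronic energy in the gas phase, the change from B3LYP-D3(BJ)/def2-SVP to M06-2X/6-311+G(d,p)//B3LYP-D3(BJ)/def2-SVP moves the barrier, counted from the reactant at its lowest located minimum, by 0.1 kcal/mol, which counts as about the same. Keep the same structures and turn to the next name. In electronic energy in the gas phase, the change from B3LYP-D3(BJ)/def2-SVP to PBE0-D3(BJ)/def2-SVP//B3LYP-D3(BJ)/def2-SVP raises the barrier, counted from the reactant at its lowest located minimum, by 6.4 kcal/mol.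

Now for the barriers themselves, level by level. Keeping the structures of the saddle point and of the minima on both sides as B3LYP-D3(BJ)/def2-SVP gave them, the barrier in electronic energy above the reactant at its lowest located minimum in the gas phase is 28.6 kcal/mol at B3LYP-D3(BJ)/def2-SVP, 27.5 kcal/mol at B3LYP-D3(BJ)/6-31G(d), 28.5 kcal/mol at M06-2X/6-311+G(d,p) and 35.0 kcal/mol at PBE0-D3(BJ)/def2-SVP.

The last question concerns the two ends of the step, with the reactant on one side and the alpha-oxoketene and carbon monoxide on the other. The calculation assigns the step a reaction energy of 21.3 kcal/mol in electronic energy between the separate, relaxed molecules of the two sides at B3LYP-D3(BJ)/def2-SVP in the gas phase. Beside it stands a reaction energy of 21.2 kcal/mol in electronic energy between the separate, relaxed molecules of the two sides at B3LYP-D3(BJ)/6-31G(d)//B3LYP-D3(BJ)/def2-SVP in the gas phase. Then comes a reaction energy of 12.5 kcal/mol in electronic energy between the separate, relaxed molecules of the two sides at M06-2X/6-311+G(d,p)//B3LYP-D3(BJ)/def2-SVP in the gas phase. The list closes with a reaction energy of 29.3 kcal/mol in electronic energy between the separate, relaxed molecules of the two sides at PBE0-D3(BJ)/def2-SVP//B3LYP-D3(BJ)/def2-SVP in the gas phase.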